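`C[C:2](/[C:5](N)=[C:3](\C)N)=[C:8](\C)N`

The bonds to make and remake are C3-C8, C5-C3, C5-C2 and C2-C8, and all four stand in this reaction: `C[C:2](/[C:5](N)=[C:3](\C)N)=[C:8](\C)N>>C[C:2]1=[C:5](N)[C:3](C)(N)[C:8]1(C)N`. In this step a carbon-carbon bond forms, a carbon-carbon single bond becomes a double bond and two carbon-carbon double bonds become single bonds; the steps of its class, steps that start from one molecule, taken from a public data set and computed anew, all share this pattern of bonds between the same elements. Membership goes by the changing bonds and by which of them share an atom, not by what else the molecule bears; the largest member has 10 non-hydrogen atoms.

The starting material is one neutral open-chain molecule of seven carbons and three nitrogens, with no formal charge on any atom. Its backbone is a chain of four carbons, read in the order C8, C2, C5, C3. C2-C8 and C5-C3 are the double bonds of this diene, and C5-C2 is the single bond that links them. None of the four chain carbons carries a hydrogen. C8, at one end of the chain, bears a methyl group and an amino group. C3, at the other end, bears the same pair of groups. C2 bears a methyl group, and C5 bears an amino group. C3 and C8 have no bond to each other in the starting material.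

The new bond C3-C8 joins the two chain ends. C5-C3 drops to a single bond, C2-C8 drops to a single bond, and C5-C2 rises to a double bond. The product is a cyclobutene, a ring of four carbons. In it, C3 and C8 are saturated ring carbons, each bonded to two ring neighbours, a methyl group and an amino group. C2 and C5 carry the one ring double bond, C2 with its methyl group and C5 with its amino group.

In this class one molecule passes through the saddle point; its barriers here are measured from the minimum at the reactant end of the path, at B3LYP-D3(BJ)/def2-SVP, gas phase, on that level's own geometries and harmonic frequencies. At absolute zero the vibrations still hold energy, the zero-point energy; its change up to the saddle point corrects the electronic barrier. With zero-point energy the barrier of this step reads 40.5 kcal/mol, in electronic energy 42.0 kcal/mol: they differ by the correction, -1.5 kcal/mol. Among 344 steps of this class the correction runs from -1.8 kcal/mol to -0.8 kcal/mol in four cases of five, with -1.3 kcal/mol as its median; the step told here lies inside that range. Taking 1.3 kcal/mol off the electronic barrier of each of these steps gave the one with zero-point energy to within 0.5 kcal/mol in at least four cases in five: the margin to keep. The rule's answer for this step is 40.7 kcal/mol, the calculated barrier 40.5 kcal/mol; they part by 0.2 kcal/mol: inside the margin.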